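Groups at the reacting atoms, read off the drawing: `O=[C:4]1[C@@H:1]2C[C@@H](C3CC3)[C@@H:5]([CH:2]=[CH:9]2)[O:7]1>>O=[C:4]=[O:7].C1CC1[C@@H]1C[CH:1]=[CH:9][CH:2]=[CH:5]1`. As drawn, from left to right, this step is a retro-Diels-Alder loss of carbon dioxide from the bicyclic adduct of a 2-pyrone and an alkene.

The left side is a single bicyclic molecule whose bridgeheads are C1 and C5, each bearing one hydrogen. Three bridges join them. In the ester bridge, C1 is bonded to the carbonyl carbon C4, and C5 is bonded to the ring oxygen O7, itself bonded to C4. In the alkene bridge, C1 is bonded to C9 and C5 to C2, with a double bond between C9 and C2. In the saturated bridge, C1 carries a methylene and C5 carries the carbon that bears the cyclopropyl group; that methylene and that carbon are bonded to each other. The right side holds two molecules. One is carbon dioxide, which contains C4 and O7. The other is a six-membered carbocycle bearing the cyclopropyl group, with two double bonds in the ring. C1-C4 breaks. C5-O7 breaks. C1-C9 rises to a double bond. C2-C5 rises to a double bond. O7-C4 rises to a double bond. C9-C2 drops to a single bond.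

By reaction energy is meant the difference between the separate, relaxed molecules of the two sides; the comparison is of electronic energies in the gas phase; only the level of the energy changes: the geometries are those of B3LYP-D3(BJ)/def2-SVP. This step's reaction energy is -2.5 kcal/mol at B3LYP-D3(BJ)/def2-SVP and -0.8 kcal/mol at ωB97M-V/def2-TZVP: the reaction energy shifts by +1.7 kcal/mol. Over 384 counted steps of this class, the shift has a median of +1.5 kcal/mol, eight of ten from +0.7 kcal/mol to +2.7 kcal/mol; among those counted, this step lies inside that span. Given a further step of the class, the estimate of the reaction energy at ωB97M-V/def2-TZVP is the value at B3LYP-D3(BJ)/def2-SVP plus 1.5 kcal/mol, with a margin of 1.2 kcal/mol (how far the span above reaches from its median); the margin is on the shift between the two levels alone, not on how accurate either level is. Applied to this step, the rule turns -2.5 kcal/mol into -1.0 kcal/mol (plus 1.5 kcal/mol), against -0.8 kcal/mol at ωB97M-V/def2-TZVP, a gap of 0.2 kcal/mol, inside the margin.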